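Which groups sit on or next to the reacting atoms in `CC(=O)[N-:3][N+:2](C)=[CH2:8].Fc1ccc([C:9]#[CH:7])cc1>>CC(=O)[N:3]1[N:2](C)[CH2:8][C:9](c2ccc(F)cc2)=[CH:7]1`? In `[CH2:8]=[N+:2](C)[N-:3]C(C)=O` an acetyl group sits on N3, which carries the formal negative charge. N3 is bonded to N2, which carries the formal positive charge and a methyl group. N2 is doubly bonded to C8, a methylene end with two hydrogens. In `[CH:7]#[C:9]c1ccc(F)cc1` a triple bond joins C9, which bears a para-fluorophenyl group, to C7, which bears one hydrogen.

As drawn, from left to right, this step is a 1,3-dipolar cycloaddition of an azomethine imine to an alkyne.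

Which atoms of the two molecules become bonded? The chain N3, N2, C8 has N3 and C8 as its ends, and the alkyne has C7 and C9 as its ends. Two bonds form: C8-C9 joins the methylene carbon to the carbon with the aryl group, and N3-C7 joins the acetylated nitrogen to the carbon with the hydrogen.

What becomes of the multiple bonds? C8-N2 drops to a single bond. C9-C7 drops to a double bond.

What is new in `CC(=O)[N:3]1[CH:7]=[C:9](c2ccc(F)cc2)[CH2:8][N:2]1C`? It has a five-membered ring of N3, N2, C8, C9 and C7, and the formal charges on N3 and N2 are gone. N3 now bears the acetyl group and two ring bonds, C8 is a ring methylene, and C9 and C7 are the two carbons of the ring double bond, with the aryl group on C9 and the hydrogen on C7.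

Gas phase, electronic energies, barriers from the separated molecules; the geometries come from B3LYP-D3(BJ)/def2-SVP. From B3LYP/def2-SVP to B3LYP-D3(BJ)/def2-SVP this step's barrier goes from 16.7 kcal/mol to 8.5 kcal/mol: by -8.2 kcal/mol. Of its class 54 steps are computed alike: for them that move has a median of -7.6 kcal/mol, and eight of ten lie between -9.3 kcal/mol and -6.8 kcal/mol: this step lies inside that span. An estimate for a next step of the class computed alike: its barrier at B3LYP/def2-SVP and the class's median on top, 1.7 kcal/mol either way, for the barrier at B3LYP-D3(BJ)/def2-SVP; eight of ten or more of the counted steps bear that out. This step's own barriers, 16.7 kcal/mol at B3LYP/def2-SVP and 8.5 kcal/mol at B3LYP-D3(BJ)/def2-SVP, differ by 8.2 kcal/mol; the sum with the median, 9.1 kcal/mol, is 0.6 kcal/mol off, within the allowance. This step does not belong to the 54 steps counted.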